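Which carbon of the alkyne bonds to the nitrogen that carries the substituent? Let us put the two molecules on the board, the azide `N#CCN=[N+]=[N-]` and the alkyne `C#Cc1ccccc1F`, and number what reacts. We write the azide as `N#CC[N:6]=[N+:4]=[N-:2]`. Reading along its chain, N6 carries the methylene group with the cyano group on it, N4 in the middle has a formal positive charge, and N2 at the end has a formal negative charge. We write the alkyne as `Fc1ccccc1[C:9]#[CH:3]`. C3 is the terminal carbon with its hydrogen, and C9 is the inner carbon, bonded to a benzene ring with a fluorine on the neighbouring ring carbon.

Each end of the azide chain has to find one alkyne carbon, and there are two ways to pair them. Each product is a ring of five atoms, three nitrogens and two carbons. One way pairs N6 with C3 and N2 with C9: `N#CC[N:6]=[N+:4]=[N-:2].Fc1ccccc1[C:9]#[CH:3]>>N#CC[n:6]1[n:4][n:2][c:9](-c2ccccc2F)[cH:3]1`. We call this the substituted carbon at terminal nitrogen path, and its product is `N#CC[n:6]1[cH:3][c:9](-c2ccccc2F)[n:2][n:4]1`. In that ring, C3 with its hydrogen is bonded to both N6 and C9, and the fluorophenyl ring stands on the carbon bonded to N2. The other way pairs N6 with C9 and N2 with C3: `N#CC[N:6]=[N+:4]=[N-:2].Fc1ccccc1[C:9]#[CH:3]>>N#CC[n:6]1[n:4][n:2][cH:3][c:9]1-c1ccccc1F`. This is the substituted carbon at substituted nitrogen path, with the product `N#CC[n:6]1[n:4][n:2][cH:3][c:9]1-c1ccccc1F`. In this ring the fluorophenyl group and the cyanomethyl group stand on neighbouring ring atoms, C9 and N6, and C3 keeps its hydrogen beside N2. The same atoms enter both rings, and N4 stays between N6 and N2 in each.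

Several questions are open now, and they need a yardstick: the charges are IAO charges and the bond orders are of Wiberg's kind, in the IAO basis, at B3LYP-D3(BJ)/def2-SVP. How far has each new bond come at each transition state? What barrier does each path have? And where do the two transition states differ?

For the pairing of N6 with C3, the calculation finds that N6-C3 has made 25% of its change in bond order at the transition state of the substituted carbon at terminal nitrogen path, and N2-C9 has made 20% of its change in bond order. Does one of these two bonds run ahead of the other? N6-C3 and N2-C9 are about equally far along at the transition state of the substituted carbon at terminal nitrogen path. Now the pairing of N6 with C9, where N6-C9 has made 19% of its change in bond order at the transition state of the substituted carbon at substituted nitrogen path, and N2-C3 has made 24% of its change in bond order. Where do these two saddle points stand on the way from the open molecules to the ring? The transition state is early in both paths.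

Now we turn to the energies. Unless something else is named, an energy here is an electronic energy at ωB97M-V/def2-TZVP on geometries from B3LYP-D3(BJ)/def2-SVP in the gas phase and a barrier is counted from the separated molecules. Setting the two computed paths side by side, going from the substituted carbon at substituted nitrogen path to the substituted carbon at terminal nitrogen path raises the barrier in electronic energy above the separated molecules at ωB97M-V/def2-TZVP//B3LYP-D3(BJ)/def2-SVP in the gas phase by 2.2 kcal/mol, from 17.5 kcal/mol to 19.7 kcal/mol. On the question we opened with, the substituted carbon at substituted nitrogen path is favoured over the substituted carbon at terminal nitrogen path, of the paths computed.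

Where do the two transition states differ? We begin with the azide ends, N6 and N2, and ask how their charges compare between the paths. The two paths are about the same in the charge on N6 and the charge on N2, all at the transition state. Our attention goes to the alkyne carbons, where each path has its own pair of charges. The arm that pairs N6 with C3 shows C3 with a charge of -0.18 e at the transition state of the substituted carbon at terminal nitrogen path and C9 with a charge of -0.04 e. The arm that pairs N6 with C9 shows C9 with a charge of 0.00 e at the transition state of the substituted carbon at substituted nitrogen path and C3 with a charge of -0.20 e.

What about the two ring products? The reaction energy in electronic energy between the separate, relaxed molecules of the two sides at ωB97M-V/def2-TZVP//B3LYP-D3(BJ)/def2-SVP in the gas phase on the substituted carbon at substituted nitrogen path, -74.5 kcal/mol, is higher than that on the substituted carbon at terminal nitrogen path, -76.0 kcal/mol. We close with the two barriers from the method behind the geometries: the barrier in electronic energy above the separated molecules at B3LYP-D3(BJ)/def2-SVP in the gas phase on the substituted carbon at terminal nitrogen path, 14.3 kcal/mol, is higher than that on the substituted carbon at substituted nitrogen path, 11.6 kcal/mol.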